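The question is how `C#[N+][CH2-]` adds across the double bond of `CC(C)=COc1ccccc1`, and what the calculation says about the two possible orientations.

Start with the groups on the reacting atoms. In `[CH:8]#[N+:2][CH2-:3]` the chain runs from C8 through N2 to C3. C8 carries one hydrogen and is drawn with a triple bond to N2, N2 bears the formal positive charge, and C3 is a methylene end with the formal negative charge. In `C[C:1](C)=[CH:6]Oc1ccccc1` the double bond joins C1 and C6. C1 carries two methyl groups and no hydrogen, while C6 carries one hydrogen and the phenoxy group through its oxygen.

The two ends of the one molecule can meet the two ends of the other in two ways. Path 1 is drawn as `[CH:8]#[N+:2][CH2-:3].C[C:1](C)=[CH:6]Oc1ccccc1>>C[C:1]1(C)[CH:8]=[N:2][CH2:3][C@H:6]1Oc1ccccc1`: C8-C1 forms and C3-C6 forms. Path 2 is drawn as `[CH:8]#[N+:2][CH2-:3].C[C:1](C)=[CH:6]Oc1ccccc1>>C[C:1]1(C)[CH2:3][N:2]=[CH:8][C@@H:6]1Oc1ccccc1`: C8-C6 forms and C3-C1 forms. In both paths C1-C6 drops to a single bond and C8-N2 drops from a triple to a double bond. Each path ends in a five-membered ring, `C[C:1]1(C)[CH:8]=[N:2][CH2:3][C@H:6]1Oc1ccccc1` on path 1 and `C[C:1]1(C)[CH2:3][N:2]=[CH:8][C@@H:6]1Oc1ccccc1` on path 2. In the ring of path 1, C8 is bonded to the carbon with the two methyl groups. In the ring of path 2, C8 is bonded to the carbon with the phenoxy group.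

From these structures the forecaster reasoned that the phenoxy oxygen would make C1 the nucleophilic end of the double bond. It reasoned that C6 would be the site able to carry positive charge, with the oxygen stabilising it. The forecaster thought that C3 would be the nucleophilic end of the other partner and C8 its electrophilic end, which is probably mistaken, as the nucleophilic end of this nitrile ylide is usually taken to be C8. On that premise, the forecaster argued that path 2 would pair two nucleophilic carbons, C3 and C1, and that C8 would then attack C6 against the charges. The forecaster expected that path 1 would have the lower barrier, with C8 meeting C1 and C3 meeting C6.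

The setting, unless another is named: electronic energy, ωB97M-V/def2-TZVP//B3LYP-D3(BJ)/def2-SVP, the gas phase, with a barrier measured from the separated molecules. The blind forecast that path 1 would have the lower barrier does not hold: the barrier in electronic energy above the separated molecules at ωB97M-V/def2-TZVP//B3LYP-D3(BJ)/def2-SVP in the gas phase on path 1, 12.2 kcal/mol, and that on path 2, 11.9 kcal/mol, are about the same. Put as a gap, the barrier in electronic energy above the separated molecules at ωB97M-V/def2-TZVP//B3LYP-D3(BJ)/def2-SVP in the gas phase of path 2 and that of path 1 lie 0.3 kcal/mol apart, which counts as about the same. Path 2 and path 1 lie too close to name a winner.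

The next question is what the two transition states have in common and where they part. Charges are IAO charges and bond orders are Wiberg bond orders in the IAO basis, at B3LYP-D3(BJ)/def2-SVP. The transition state is early in both paths. At the transition state of path 1, C8-C1 and C3-C6 are about equally far along, and C3-C1 and C8-C6 are about equally far along at the transition state of path 2. The two paths are about the same in the mean share of their change in bond order that the two forming bonds have made and the synchronicity, all at the transition state.

The contrast lies in the charges, beginning with the atoms of the three-atom partner. At the end that carries one hydrogen, the charge on C8 at the transition state of path 2, -0.15 e, is more negative than that at the transition state of path 1, -0.11 e. At the methylene end, the charge on C3 at the transition state of path 2, -0.21 e, is more positive than that at the transition state of path 1, -0.25 e. Turning to the carbons of the former double bond, path 1 shows C1 with a charge of 0.01 e at the transition state of path 1 and C6 with a charge of -0.01 e. For path 2, the same two carbons show C1 with a charge of -0.03 e at the transition state of path 2 and C6 with a charge of 0.03 e.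

Beyond the transition states lie the two products. The reaction energy in electronic energy between the separate, relaxed molecules of the two sides at ωB97M-V/def2-TZVP//B3LYP-D3(BJ)/def2-SVP in the gas phase on path 2, -72.2 kcal/mol, is higher than that on path 1, -73.9 kcal/mol. Finally, the barriers once more. The barrier in electronic energy above the separated molecules at B3LYP-D3(BJ)/def2-SVP in the gas phase on path 1, 8.7 kcal/mol, and that on path 2, 8.5 kcal/mol, are about the same.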